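Start with the two molecules as drawn. In `Clc1ccc(/[CH:7]=[S+:3]/[O-:4])cc1` carbon C7 carries one hydrogen and a chlorophenyl group and is double-bonded to S3, which bears a formal positive charge. S3 also holds O4, which bears a formal negative charge, so C7 and O4 are the two ends of a three-atom chain. In `c1csc([C:9]#[CH:1])c1` the triple bond joins C1, which carries one hydrogen, to C9, which carries the thienyl ring.

Which end meets which alkyne carbon? There are two pairings. One is `Clc1ccc(/[CH:7]=[S+:3]/[O-:4])cc1.c1csc([C:9]#[CH:1])c1>>Clc1ccc([C@@H:7]2[S:3][O:4][C:9](c3cccs3)=[CH:1]2)cc1`, the substituted carbon at oxygen path: C7-C1 forms and O4-C9 forms. The other is `Clc1ccc(/[CH:7]=[S+:3]/[O-:4])cc1.c1csc([C:9]#[CH:1])c1>>Clc1ccc([C@@H:7]2[S:3][O:4][CH:1]=[C:9]2c2cccs2)cc1`, the substituted carbon at carbon path: C7-C9 forms and O4-C1 forms. Each product is a ring of five atoms, made of C7, S3, O4, C1 and C9, with a double bond between C1 and C9, and in each C7-S3 drops to a single bond. In the product with O4 on C9, atom C1 stands between C7 and C9. In the product with O4 on C1, atoms C7 and C9 are ring neighbours, and the chlorophenyl and thienyl groups sit on adjacent ring atoms.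

What should the structures say about the choice? The forecaster reasoned that the thienyl group would polarise the triple bond. It argued that a bond from C7 to C9 would bring the chlorophenyl group directly against the thienyl group. The forecaster thought that this contact would have to be paid for at the transition state. It also thought that any charge developing at C1 would find nothing there to stabilise it. A bond from C7 to C1 should instead leave C9 as a centre that the thienyl group could stabilise. The forecaster expected that the substituted carbon at oxygen path would have the lower barrier, and it guessed a definite figure for the gap.

Barriers are counted from the separated molecules; unless something else is named they are given in electronic energy, in the gas phase, at ωB97M-V/def2-TZVP//B3LYP-D3(BJ)/def2-SVP. On the ordering of the two paths, the blind forecast that the substituted carbon at oxygen path would have the lower barrier holds: the barrier in electronic energy above the separated molecules at ωB97M-V/def2-TZVP//B3LYP-D3(BJ)/def2-SVP in the gas phase on the substituted carbon at oxygen path, 17.9 kcal/mol, is lower than that on the substituted carbon at carbon path, 19.7 kcal/mol. The blind forecast of 3.0 kcal/mol for the gap by which the substituted carbon at oxygen path would lie below the other, both barriers taken in electronic energy above the separated molecules at ωB97M-V/def2-TZVP//B3LYP-D3(BJ)/def2-SVP in the gas phase, came out 1.2 kcal/mol too large, which counts as a hit.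

What do the two saddle points look like? On each path the reacting atoms form a ring of five atoms. For what comes next, by bond order is meant the Wiberg bond order in the IAO basis, at B3LYP-D3(BJ)/def2-SVP.

Take the path that joins C7 to C1. The optimised structure has lengths of 2.06 Å for C7-C1 and 2.42 Å for O4-C9 at the transition state of the substituted carbon at oxygen path. In terms of bond order, C7-C1 has made 42% of its change in bond order, and O4-C9 has made 19% of its change in bond order.

Now the path that joins C7 to C9. Its saddle point has lengths of 2.52 Å for C7-C9 and 1.90 Å for O4-C1 at the transition state of the substituted carbon at carbon path. Here C7-C9 has made 20% of its change in bond order, and O4-C1 has made 38% of its change in bond order.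

Where does this leave the two barriers? The substituted carbon at oxygen path is favoured over the substituted carbon at carbon path, of the paths computed: the barrier in electronic energy above the separated molecules at ωB97M-V/def2-TZVP//B3LYP-D3(BJ)/def2-SVP in the gas phase of the substituted carbon at oxygen path lies 1.8 kcal/mol below that of the substituted carbon at carbon path.

What sets the two saddle points apart? The new bonds stand differently on each path: C7-C1 is further along than O4-C9 at the transition state of the substituted carbon at oxygen path, while O4-C1 is further along than C7-C9 at the transition state of the substituted carbon at carbon path. As for the place of the saddle point along the path, the transition state is early in both paths.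

And the products? In the calculation, the reaction energy in electronic energy between the separate, relaxed molecules of the two sides at ωB97M-V/def2-TZVP//B3LYP-D3(BJ)/def2-SVP in the gas phase on the substituted carbon at carbon path, -52.5 kcal/mol, and that on the substituted carbon at oxygen path, -53.3 kcal/mol, are about the same.

The levels tried divide on the verdict on the barriers. For the geometry's own level, the barrier in electronic energy above the separated molecules at B3LYP-D3(BJ)/def2-SVP in the gas phase on the substituted carbon at carbon path, 6.4 kcal/mol, is lower than that on the substituted carbon at oxygen path, 8.0 kcal/mol.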